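Bonds to make in `Cc1cccc([C:2]#[N+:8][S-:9])c1.CS[C:6]#[CH:7]>>CS[c:6]1[s:9][n:8][c:2](-c2cccc(C)c2)[cH:7]1`: C2-C7 and S9-C6. Nothing breaks outright; C2-N8 and C7-C6 are triple as drawn and both stay in the product as ring bonds. The step drawn here, read from left to right, is a 1,3-dipolar cycloaddition of a nitrile sulfide to an alkyne. Reading the drawing: N8 carries the formal plus charge and S9 the formal minus, C2 bears the methylated aryl ring, C6 bears the methylthio group, and C7 is the alkyne end with the hydrogen. S9 ends up on C6 and C2 on C7, so N8 and S9 sit side by side in the new ring. That ring has five atoms.

Note for later me: how high is the pass over to that ring, and what happens to the number for one and the same saddle point when the way of quoting it changes? Which kind of energy moves it, and by how much? What do other levels make of the same geometries? And the medium?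

House convention for these notes: barriers are counted from the separated molecules; unless something else is named they are given in electronic energy, in the gas phase, at ωB97M-V/def2-TZVP//B3LYP-D3(BJ)/def2-SVP. Starting there, the calculation gives a barrier in electronic energy above the separated molecules at ωB97M-V/def2-TZVP//B3LYP-D3(BJ)/def2-SVP in the gas phase that comes to 10.0 kcal/mol.

Now the kinds of energy, one term at a time. With zero-point energy included, the saddle point stands at a barrier in electronic energy with zero-point energy above the separated molecules at ωB97M-V/def2-TZVP//B3LYP-D3(BJ)/def2-SVP in the gas phase that comes to 10.3 kcal/mol. Next in line is a barrier in enthalpy above the separated molecules at ωB97M-V/def2-TZVP//B3LYP-D3(BJ)/def2-SVP in the gas phase that comes to 10.2 kcal/mol. Free energy comes after that, with a barrier in free energy (harmonic, 1 atm) above the separated molecules at ωB97M-V/def2-TZVP//B3LYP-D3(BJ)/def2-SVP in the gas phase that comes to 22.0 kcal/mol. How large is the gap to the bare electronic energy? Going from electronic energy to free energy (harmonic, 1 atm) at B3LYP-D3(BJ)/def2-SVP in the gas phase raises the barrier, counted from the separated molecules, by 12.0 kcal/mol. The treatment of the low modes is a separate choice, and it brings a barrier in free energy (low modes after Grimme, 1 atm) above the separated molecules at ωB97M-V/def2-TZVP//B3LYP-D3(BJ)/def2-SVP in the gas phase that comes to 23.2 kcal/mol.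

The standard state of a free energy for dissolved molecules is the reference concentration at which each species is counted when the free energy is quoted. On that footing the harmonic treatment has a barrier in free energy (harmonic, 1 M) above the separated molecules at ωB97M-V/def2-TZVP//B3LYP-D3(BJ)/def2-SVP in the gas phase that comes to 20.1 kcal/mol. The low-mode treatment on the same footing has a barrier in free energy (low modes after Grimme, 1 M) above the separated molecules at ωB97M-V/def2-TZVP//B3LYP-D3(BJ)/def2-SVP in the gas phase that comes to 21.3 kcal/mol.

Now keep the structures and change the level. With the saddle point and the minima on both sides kept as optimised at B3LYP-D3(BJ)/def2-SVP, the barrier in electronic energy above the separated molecules in the gas phase comes to 5.5 kcal/mol at B3LYP-D3(BJ)/def2-SVP, 10.2 kcal/mol at M06-2X/6-31G(d), 11.6 kcal/mol at M06-2X/def2-TZVP and 10.0 kcal/mol at ωB97M-V/def2-TZVP. Two shifts against the geometry's own level go into these notes. Going from B3LYP-D3(BJ)/def2-SVP to M06-2X/6-31G(d)//B3LYP-D3(BJ)/def2-SVP, in electronic energy in the gas phase, raises the barrier, counted from the separated molecules, by 4.7 kcal/mol. Going from B3LYP-D3(BJ)/def2-SVP to M06-2X/def2-TZVP//B3LYP-D3(BJ)/def2-SVP, in electronic energy in the gas phase, raises the barrier, counted from the separated molecules, by 6.1 kcal/mol.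

Last, the medium, with four continuum models on hand. Going from the gas phase to a conductor-like polarizable continuum model of acetonitrile at B3LYP-D3(BJ)/def2-SVP, in electronic energy, raises the barrier, counted from the separated molecules, by 2.3 kcal/mol, and going from the gas phase to the SMD (solvation model based on density) continuum model of acetonitrile at B3LYP-D3(BJ)/def2-SVP, in electronic energy, raises the barrier, counted from the separated molecules, by 2.2 kcal/mol. The other solvent gets the same pair of models. Going from the gas phase to a conductor-like polarizable continuum model of toluene at B3LYP-D3(BJ)/def2-SVP, in electronic energy, raises the barrier, counted from the separated molecules, by 1.3 kcal/mol, and going from the gas phase to the SMD (solvation model based on density) continuum model of toluene at B3LYP-D3(BJ)/def2-SVP, in electronic energy, raises the barrier, counted from the separated molecules, by 1.8 kcal/mol.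

Where does the step lead? The step ends with a -74.0 kcal/mol reaction energy in electronic energy between the minima at the two ends of the path at B3LYP-D3(BJ)/def2-SVP in the gas phase. The same path shows a -81.5 kcal/mol reaction energy in electronic energy between the minima at the two ends of the path at ωB97M-V/def2-TZVP//B3LYP-D3(BJ)/def2-SVP in the gas phase.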